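`[N-:2]=[N+:5]=[O:8].CN(C)C(=O)[CH:7]=[CH2:9]`

The dimethylamide group sits on C7 of the alkene, and C9 at the other end of its double bond is a bare methylene end, while the second molecule, nitrous oxide, carries no substituent at all: `[N-:2]=[N+:5]=[O:8].CN(C)C(=O)[CH:7]=[CH2:9]>>CN(C)C(=O)[C@H:7]1[O:8][N:5]=[N:2][CH2:9]1`. As drawn, from left to right, this step is a 1,3-dipolar cycloaddition of nitrous oxide to an alkene. Nitrous oxide is a chain of three atoms, N2, N5 and O8, drawn with a negative formal charge on terminal N2 and a positive formal charge on central N5. The left side thus holds two separate neutral molecules, nitrous oxide and the amide-substituted alkene `[CH2:9]=[CH:7]C(=O)N(C)C`. The right side holds one molecule, `CN(C)C(=O)[C@@H:7]1[CH2:9][N:2]=[N:5][O:8]1`, a five-membered ring of two carbons, two nitrogens and one oxygen with the dimethylamide group as its substituent, and it contains every atom of both starting molecules. Two bonds form: O8-C7 joins the oxygen end of the chain to the substituted carbon, and N2-C9 joins the nitrogen end to the methylene carbon. C7-C9 drops to a single bond, and O8-N5 drops to a single bond. The formal charges on N2 and N5 are gone on the right side. C7 is a stereocentre in the product, drawn with one configuration. The level is B3LYP-D3(BJ)/def2-SVP in the gas phase, for geometries and harmonic frequencies too; the two reaction energies told here are taken between the separate, relaxed molecules of the two sides, as the product side's energy less the reactant side's; in this class two molecules become one. The correction of this step is +3.1 kcal/mol: its reaction energy is -8.7 kcal/mol in electronic energy and -5.6 kcal/mol with zero-point energy. Every vibration keeps some energy even at absolute zero, its zero-point energy; two molecules end as one, so free motion has turned into further vibrations, and the product side holds more zero-point energy. Taking every class together, over 22,029 computed steps in which two molecules become one, none larger than 28 non-hydrogen atoms, the median correction is +4.5 kcal/mol, four in five from +3.4 kcal/mol to +5.6 kcal/mol; where no class is known, add 4.5 kcal/mol to the electronic reaction energy and keep a margin of 1.1 kcal/mol. That count is mostly of cycloadditions, though, and a whole class of any kind can lie outside its margin. For the 152 steps counted in this class alone the correction has a median of +3.0 kcal/mol and spans +2.5 kcal/mol to +3.4 kcal/mol in four cases of five; this step's own correction lies inside that range. The class's rule gives a further step's reaction energy with zero-point energy as its electronic reaction energy plus 3.0 kcal/mol, give or take 0.5 kcal/mol, that range's farthest reach from its median; such a margin covers the correction alone and says nothing of how accurate either reaction energy is. On this step, by the count of molecules alone, -8.7 kcal/mol plus 4.5 kcal/mol gives -4.2 kcal/mol, 1.4 kcal/mol from the computed -5.6 kcal/mol: outside the count's margin of 1.1 kcal/mol. Worked with the class's median, -8.7 kcal/mol plus 3.0 kcal/mol comes to -5.7 kcal/mol, 0.1 kcal/mol from the computed -5.6 kcal/mol, inside the class's margin of 0.5 kcal/mol; here the class's rule comes nearer.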